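A: Take `C/[C:3]([N:4]=[N+:2]=[N-:8])=[N:7]\c1ccccc1F>>C[c:3]1[n:4][n:2][n:8][n:7]1-c1ccccc1F`. N7-N8 has to form, and it is the one new bond. Nothing breaks outright. C3-N4 gains double-bond character, and N7-C3 drops to a single bond.

B: What do those atoms carry in the drawing?

A: C3 bears the methyl group and N7 the fluorophenyl ring. N8 is the end of the azide chain, with the formal negative charge, and N2 holds the formal positive charge. The product is a five-membered ring of one carbon and four nitrogens. The step drawn here, read from left to right, is an azide-tetrazole ring closure.

B: Where were the structures found?

A: The saddle point and the minima on both sides were optimised at B3LYP-D3(BJ)/def2-SVP. Every other level here is a single point on those geometries.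

B: How high is the saddle point, and how much energy does closing the ring release?

A: Unless something else is named, an energy here is an electronic energy at B3LYP-D3(BJ)/def2-SVP in the gas phase, and a barrier is counted from the reactant at its lowest located minimum. The calculation finds a 14.4 kcal/mol barrier in electronic energy above the reactant at its lowest located minimum at B3LYP-D3(BJ)/def2-SVP in the gas phase. Closing the ring comes with a reaction energy in electronic energy between the separate, relaxed molecules of the two sides at B3LYP-D3(BJ)/def2-SVP in the gas phase that comes to -10.3 kcal/mol.

B: How far does each number depend on the level? What stands at B3LYP/def2-SVP?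

A: There the step carries a 15.1 kcal/mol barrier in electronic energy above the reactant at its lowest located minimum at B3LYP/def2-SVP//B3LYP-D3(BJ)/def2-SVP in the gas phase. For the two sides, the same calculation has a reaction energy in electronic energy between the separate, relaxed molecules of the two sides at B3LYP/def2-SVP//B3LYP-D3(BJ)/def2-SVP in the gas phase that comes to -9.5 kcal/mol. In electronic energy in the gas phase, the change from B3LYP-D3(BJ)/def2-SVP to B3LYP/def2-SVP//B3LYP-D3(BJ)/def2-SVP moves the barrier, counted from the reactant at its lowest located minimum, by 0.7 kcal/mol, which counts as about the same.

B: Now the basis set. What about B3LYP-D3(BJ)/def2-TZVP?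

A: The step then has a 14.9 kcal/mol barrier in electronic energy above the reactant at its lowest located minimum at B3LYP-D3(BJ)/def2-TZVP//B3LYP-D3(BJ)/def2-SVP in the gas phase. Its two sides are separated by a reaction energy in electronic energy between the separate, relaxed molecules of the two sides at B3LYP-D3(BJ)/def2-TZVP//B3LYP-D3(BJ)/def2-SVP in the gas phase that comes to -9.1 kcal/mol. In electronic energy in the gas phase, the change from B3LYP-D3(BJ)/def2-SVP to B3LYP-D3(BJ)/def2-TZVP//B3LYP-D3(BJ)/def2-SVP moves the barrier, counted from the reactant at its lowest located minimum, by 0.5 kcal/mol, which counts as about the same.

B: And with a different name altogether, ωB97X-D/def2-SVP?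

A: Here the saddle point stands at a 16.0 kcal/mol barrier in electronic energy above the reactant at its lowest located minimum at ωB97X-D/def2-SVP//B3LYP-D3(BJ)/def2-SVP in the gas phase. Closing the ring now comes with a reaction energy in electronic energy between the separate, relaxed molecules of the two sides at ωB97X-D/def2-SVP//B3LYP-D3(BJ)/def2-SVP in the gas phase that comes to -15.7 kcal/mol. In electronic energy in the gas phase, the change from B3LYP-D3(BJ)/def2-SVP to ωB97X-D/def2-SVP//B3LYP-D3(BJ)/def2-SVP raises the barrier, counted from the reactant at its lowest located minimum, by 1.6 kcal/mol.

B: One pair remains. What stands at ωB97X-D/def2-TZVP?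

A: The computed step has a 16.6 kcal/mol barrier in electronic energy above the reactant at its lowest located minimum at ωB97X-D/def2-TZVP//B3LYP-D3(BJ)/def2-SVP in the gas phase. Reactant and product are linked by a reaction energy in electronic energy between the separate, relaxed molecules of the two sides at ωB97X-D/def2-TZVP//B3LYP-D3(BJ)/def2-SVP in the gas phase that comes to -14.7 kcal/mol. In electronic energy in the gas phase, the change from B3LYP-D3(BJ)/def2-SVP to ωB97X-D/def2-TZVP//B3LYP-D3(BJ)/def2-SVP raises the barrier, counted from the reactant at its lowest located minimum, by 2.2 kcal/mol.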